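The 2-furyl member: `O=[C:5]1[CH2:7][C:9](c2ccco2)=[CH:2][CH2:6][O:3]1>>O=[C:5]=[O:3].c1coc([C:9](=[CH2:7])[CH:2]=[CH2:6])c1`

The hydrogen member: `O=[C:5]1[CH2:7][CH:9]=[CH:2][CH2:6][O:3]1>>O=[C:5]=[O:3].[CH2:7]=[CH:9][CH:2]=[CH2:6]`

Taken from left to right as drawn, the one reaction is a retro-hetero-Diels-Alder loss of carbon dioxide from a 3,6-dihydro-2-pyranone to a diene and so is the other.

Both the 2-furyl member and the hydrogen member have a single six-membered ring on the left-hand side and two separate molecules on the right-hand side, carbon dioxide and an open-chain diene. The ring of each left-hand side runs from O3 through C5, C7, C9, C2 and C6 back to O3, with a carbonyl oxygen on C5 and a double bond between C9 and C2. On each right-hand side, C5 stands in carbon dioxide with O3 and the carbonyl oxygen, and the diene is the chain C7, C9, C2, C6. The single bonds C7-C5 and C6-O3 break. C7-C9, C2-C6 and O3-C5 each rise to a double bond, and C9-C2 drops to a single bond. The one group changed is the group on C9: a 2-furyl ring in the 2-furyl member, a hydrogen in the hydrogen member. It therefore sits directly on an atom whose bonds change, with C7 and C2 as that atom's neighbours. On the right-hand side it sits on C9 again, an inner carbon of the diene, and carbon dioxide holds no part of it.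

A difference of 1.0 kcal/mol or less is too close to call; above that, the lower reaction energy is the more negative or less positive one; either member's reaction energy is a difference between the separate, relaxed molecules of the two sides: right-hand side less left-hand side; reactants and products keep the structures optimised at B3LYP-D3(BJ)/def2-SVP, at whichever level their energy is computed; gas phase and electronic energy are common to the four reaction energies.

The 2-furyl member has a reaction energy of 5.1 kcal/mol at M06-2X/def2-TZVP, the hydrogen member one of 1.3 kcal/mol: the hydrogen member is lower in reaction energy by 3.8 kcal/mol.

At ωB97M-V/def2-TZVP, 4.9 kcal/mol is computed as the reaction energy of the 2-furyl member, 1.0 kcal/mol as that of the hydrogen member: a difference of 3.9 kcal/mol, and the hydrogen member lies lower.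

Run the hydrogen member's reaction forwards and the 2-furyl member's backwards, on paper: the energy of that exchange is the hydrogen member's reaction energy less the 2-furyl member's.

The 2-furyl member's reaction energy shifts by -0.2 kcal/mol between M06-2X/def2-TZVP and ωB97M-V/def2-TZVP; the hydrogen member's shifts by -0.3 kcal/mol; the difference between the two changes by 0.1 kcal/mol, from -3.8 kcal/mol to -3.9 kcal/mol.

The count for this class covers 387 pairs built from 306 reactions: one reaction energy shifts by 0.3 kcal/mol and a pair's difference by 0.3 kcal/mol (median sizes); in eight pairs out of ten the difference changes by 0.6 kcal/mol at most; a lower member is named at M06-2X/def2-TZVP in 272 pairs; at ωB97M-V/def2-TZVP that member stays lower in 255, gives way in none, and the call is too close in 17; this pair is part of that count.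

For a pair of the class that was not counted, estimate the difference at ωB97M-V/def2-TZVP by the one at M06-2X/def2-TZVP; eight times out of ten the two lie within 0.6 kcal/mol; in 255 of the 272 ranked pairs the lower member stays the same; for a single reaction energy the median shift, 0.3 kcal/mol, is not above the 0.3 kcal/mol by which a difference changes; whether either level is right in itself, these counts do not say.

The rule, applied to this pair, misses by 0.1 kcal/mol, within the 0.6 kcal/mol allowed; at M06-2X/def2-TZVP as at ωB97M-V/def2-TZVP, the lower reaction energy belongs to the hydrogen member.

How often such an estimate holds was counted on some computed cases of the class; for further cases it may hold less often.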